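`COC(=O)c1cc[c:6]([O:2]/[CH:8]=[N:5]/C)nc1>>COC(=O)c1cc[c:6]([N:5](C)[CH:8]=[O:2])nc1`

`C/[N:5]=[CH:8]/[O:2][c:6]1ccccn1>>C[N:5]([CH:8]=[O:2])[c:6]1ccccn1`

Read from left to right, both reactions drawn here are of one class: each is a Chapman rearrangement.

What stays the same in the methoxycarbonyl member and the hydrogen member is the working part of the molecule. Each starts from a pyridine ring that carries an oxygen, O2, on C6, the carbon next to the ring nitrogen. From O2 the chain goes on to a carbon, C8, that bears one hydrogen, and C8 is double-bonded to N5, which holds a methyl group. Reading across the arrow, the same changes happen in both. C6-N5 forms and C6-O2 breaks, so the ring carbon trades its oxygen for the nitrogen. O2-C8 rises to a double bond and C8-N5 drops to a single bond. The product in each case is a formamide: N5 carries the methyl group, the pyridine ring and the formyl carbon C8, with O2 as the carbonyl oxygen. The one thing changed is a single ring substituent. The methoxycarbonyl member has a methyl ester group on the ring carbon with two ring atoms between it and C6 on either side; the hydrogen member has a plain hydrogen on that carbon. This position is neither an atom that gains or loses a bond nor a neighbour of one, and the group stands there unchanged in the product.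

A gap is called only where it is larger than 1.0 kcal/mol; both members' barriers are counted from the reactant at its lowest located minimum; the barriers are told in electronic energy, in the gas phase; both levels are asked on one set of geometries, optimised at B3LYP-D3(BJ)/def2-SVP.

The barriers at B3LYP-D3(BJ)/def2-SVP are 37.4 kcal/mol for the methoxycarbonyl member and 40.0 kcal/mol for the hydrogen member; the methoxycarbonyl member's is the lower by 2.6 kcal/mol.

The methoxycarbonyl member comes to a barrier of 36.8 kcal/mol at B3LYP-D3(BJ)/def2-TZVP, the hydrogen member to one of 39.1 kcal/mol: the methoxycarbonyl member has the lower one, by 2.3 kcal/mol.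

From B3LYP-D3(BJ)/def2-SVP to B3LYP-D3(BJ)/def2-TZVP the methoxycarbonyl member's barrier moves by -0.6 kcal/mol and the hydrogen member's by -0.9 kcal/mol; with its sign, as the hydrogen member's barrier less the methoxycarbonyl member's, the gap reads +2.6 kcal/mol and then +2.3 kcal/mol: a move of 0.3 kcal/mol.

With 178 pairs of 132 reactions of this class counted, the sizes of the moves have these medians: 0.6 kcal/mol for a barrier, 0.3 kcal/mol for a gap; for eight of ten gaps the move is 0.7 kcal/mol or less; the order that is called at B3LYP-D3(BJ)/def2-SVP, in 99 pairs, stands at B3LYP-D3(BJ)/def2-TZVP in 83, is turned round in none and is too close to call in 16; the count holds this pair too.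

If a further pair of this class is in question, the estimate of the gap at B3LYP-D3(BJ)/def2-TZVP is the gap at B3LYP-D3(BJ)/def2-SVP, to within 0.7 kcal/mol in eight cases of ten; a single barrier is another matter: its median move, 0.6 kcal/mol, is at least twice the gap's, 0.3 kcal/mol; these numbers are on the change of level alone, not on how true either level is.

Worked on this pair: a move of 0.3 kcal/mol, within the 0.7 kcal/mol that eight of ten keep; the pair's order holds: the methoxycarbonyl member has the lower barrier at B3LYP-D3(BJ)/def2-SVP and at B3LYP-D3(BJ)/def2-TZVP.

How often such an estimate holds was counted on some computed cases of the class; for further cases it may hold less often.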